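Read from the drawing, the reaction is `O=C1CC[N+:1](=[CH2:7])[N-:3]1.C1CC1[CH:5]=[CH2:2]>>O=C1CC[N:1]2[CH2:7][C@@H:5](C3CC3)[CH2:2][N:3]12`. As drawn, from left to right, this step is a 1,3-dipolar cycloaddition of an azomethine imine to an alkene. In `[CH2:7]=[N+:1]1CCC(=O)[N-:3]1`, a five-membered ring holds a carbonyl group, two methylene carbons and the adjacent nitrogens N1 and N3. N3 carries the formal negative charge and is bonded to the carbonyl carbon; N1 carries the formal positive charge and is joined by a double bond to C7, a methylene carbon outside the ring. In `[CH2:2]=[CH:5]C1CC1`, the double bond joins C2, a terminal methylene carbon, to C5, which bears a cyclopropyl group and one hydrogen. Two bonds form: C7-C5 and N3-C2. C7-N1 drops to a single bond, and C5-C2 drops to a single bond. The transition state of this step is exo, with the cyclopropyl group as the reference group. In the product `O=C1CC[N:1]2[CH2:7][C@@H:5](C3CC3)[CH2:2][N:3]12`, a new five-membered ring of N1, C7, C5, C2 and N3 shares both nitrogens with the carbonyl-bearing ring. Neither nitrogen carries a formal charge there, and C5 is a stereocentre. No structure was relaxed in a solvent model: each such model acts on the gas-phase geometries as they are; barriers are heights above the separated molecules; the level is B3LYP-D3(BJ)/def2-SVP throughout, and the kind of energy is electronic. For this step a barrier of 7.6 kcal/mol in the gas phase stands beside one of 12.0 kcal/mol in a conductor-like polarizable continuum model of acetonitrile: a change of +4.4 kcal/mol. In the class as counted, 221 steps, this change of medium moves the barrier by +3.0 kcal/mol in the median; +1.4 kcal/mol to +5.1 kcal/mol covers eight of ten steps; this step, itself counted, lies within that span. If a further step of this class is in question, the barrier in the gas phase plus 3.0 kcal/mol serves as the estimate of the one in the conductor-like model of acetonitrile, the margin being 2.1 kcal/mol, the farthest that the span runs from its median; the margin is on the shift alone, not on how true the continuum model is; with 2.1 kcal/mol of margin on 3.0 kcal/mol, eight cases of ten share the sign of the shift, while its size runs from +1.4 kcal/mol to +5.1 kcal/mol. This step's barrier by the rule is 7.6 kcal/mol plus 3.0 kcal/mol, which is 10.6 kcal/mol, beside 12.0 kcal/mol computed in the conductor-like model of acetonitrile, and that leaves 1.4 kcal/mol, inside the margin; had nothing been added, 4.4 kcal/mol would lie between the two.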